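Start with what sits on the reacting atoms. The alkyne `C[C:8]#[C:2]c1ccccc1Cl` is unsymmetrical: C8 carries a methyl group and C2 carries an ortho-chlorophenyl ring. The other molecule, `[CH:7]#[N+:1][NH-:3]`, is a bare three-atom chain. C7 has one hydrogen and N3 has one hydrogen, N1 in the middle has the formal plus charge, and N3 has the formal minus charge. Each end of that chain must bond to one alkyne carbon, and the result is a five-membered ring with two neighbouring nitrogens.

There are two ways to line the ends up. Path 2 is drawn as `[CH:7]#[N+:1][NH-:3].C[C:8]#[C:2]c1ccccc1Cl>>C[c:8]1[nH:3][n:1][cH:7][c:2]1-c1ccccc1Cl`. Its new bonds are C7-C2 and N3-C8, and in the product `C[c:8]1[nH:3][n:1][cH:7][c:2]1-c1ccccc1Cl` the methyl group stands on the ring carbon bonded to N3. Path 1 swaps the alkyne end for end, as drawn in `[CH:7]#[N+:1][NH-:3].C[C:8]#[C:2]c1ccccc1Cl>>C[c:8]1[cH:7][n:1][nH:3][c:2]1-c1ccccc1Cl`. Here C7-C8 and N3-C2 form, and in the product `C[c:8]1[cH:7][n:1][nH:3][c:2]1-c1ccccc1Cl` the aryl ring stands on the ring carbon bonded to N3. Which of the two orientations comes with the lower barrier?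

From the structures alone, one would expect the aryl ring to polarise the triple bond. The forecaster reasoned that C2 would carry the larger coefficient in the occupied alkyne orbital (probably a mistake, as an aryl ring usually puts it on the far carbon, here C8) and that C8 would carry the larger one in the empty orbital. It reasoned that the three-atom chain would react mainly through its occupied orbital, with the largest lobe on C7 and with N3 as the less nucleophilic end. Matching the largest lobes should pair C7 with C8 and N3 with C2, the arrangement of path 1. The aryl ring should also stabilise the partial charge developing at C2 as N3 approaches. Path 2 would have to form C7-C2 against the aryl conjugation. N3 would then have to close onto C8, which the forecaster thought the poorer acceptor, probably wrongly, as the alkyne carbon farther from the aryl ring is usually the better one. The forecaster expected that path 1 would have the lower barrier.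

Now for the energies. The level is ωB97M-V/def2-TZVP//B3LYP-D3(BJ)/def2-SVP in the gas phase, the energies are given in electronic energy and a barrier is counted from the separated molecules, unless something else is named. The blind forecast that path 1 would have the lower barrier does not hold: the barrier in electronic energy above the separated molecules at ωB97M-V/def2-TZVP//B3LYP-D3(BJ)/def2-SVP in the gas phase on path 2, 10.2 kcal/mol, and that on path 1, 10.6 kcal/mol, are about the same.

Those two figures belong to two saddle points, and at each one the reacting atoms form a ring of five atoms. Set the two geometries next to each other. The saddle point of path 2 has lengths of 2.34 Å for C7-C2 and 2.35 Å for N3-C8 at the transition state of path 2. N3-C8 and C7-C2 are about equally far along at the transition state of path 2. Turning to the other orientation, the optimised structure has lengths of 2.26 Å for C7-C8 and 2.49 Å for N3-C2 at the transition state of path 1.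

Back to the barriers themselves. The barrier in electronic energy above the separated molecules at ωB97M-V/def2-TZVP//B3LYP-D3(BJ)/def2-SVP in the gas phase of path 1 and that of path 2 lie 0.4 kcal/mol apart, which counts as about the same. Path 2 and path 1 lie too close to name a winner.

What, then, sets the two saddle points apart? The bond orders are of Wiberg's kind, in the IAO basis, at B3LYP-D3(BJ)/def2-SVP. For the new bonds taken as a pair, the mean share of their change in bond order that the two forming bonds have made at the transition state of path 2, 17%, and that at the transition state of path 1, 17%, are about the same. As for how evenly each pair of bonds is being made, the synchronicity at the transition state of path 2, 0.99, is larger than that at the transition state of path 1, 0.84. On where the saddle points stand along the paths, the transition state is early in both paths.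

Then come the finished rings at the far end of each path. The reaction energy in electronic energy between the separate, relaxed molecules of the two sides at ωB97M-V/def2-TZVP//B3LYP-D3(BJ)/def2-SVP in the gas phase on path 1, -107.2 kcal/mol, is higher than that on path 2, -109.3 kcal/mol. For a second look at the barriers, the barrier in electronic energy above the separated molecules at B3LYP-D3(BJ)/def2-SVP in the gas phase on path 2, 7.7 kcal/mol, and that on path 1, 6.7 kcal/mol, are about the same.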